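`O=[S:9]1(=O)[CH2:5][CH:8]=[CH:7][C@@H:1]1c1ccoc1>>O=[S:9]=O.c1cc(/[CH:1]=[CH:7]/[CH:8]=[CH2:5])co1`

`O=[S:9]1(=O)[CH2:5][CH:8]=[CH:7][C@H:1]1c1ccc(Br)cc1>>O=[S:9]=O.Brc1ccc(/[CH:1]=[CH:7]/[CH:8]=[CH2:5])cc1`

The pair shown is made of two reactions of a single class: each time, from left to right as drawn, a cheletropic loss of sulfur dioxide from a 3-sulfolene to a diene.

The single change between the two structures is the group on C1: a 3-furyl group in the 3-furyl member, a 4-bromophenyl group in the 4-bromophenyl member. On the left-hand side of each reaction stands one molecule, a five-membered ring of one sulfur and four carbons, with two oxygens on the sulfur and one carbon-carbon double bond in the ring. On the right-hand side stand two molecules: sulfur dioxide and an open-chain diene. The bond changes are the same in both members. C5-S9 breaks and C1-S9 breaks, which leaves S9 with its two oxygens and joined to no carbon. C5-C8 rises to a double bond, C7-C1 rises to a double bond, and C8-C7 drops to a single bond. The changed group sits directly on C1, an atom whose bonds change: on the left-hand side C1 is the ring carbon bonded to S9, and on the right-hand side it is the end of the diene opposite the methylene end C5. In the 3-furyl member one ring carbon lies between the point of attachment and the ring oxygen; in the 4-bromophenyl member the bromine stands para to the point of attachment.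

Either member's reaction energy is a difference between the separate, relaxed molecules of the two sides: right-hand side less left-hand side; the four numbers rest on the structures optimised in the gas phase; lower means more negative or less positive, and a lower member is named only where the two differ by more than 1.0 kcal/mol; what is compared throughout is the electronic reaction energy at B3LYP-D3(BJ)/def2-SVP. Taken in the gas phase, the reaction energy is 2.5 kcal/mol in the 3-furyl member's case and 3.4 kcal/mol in the 4-bromophenyl member's; with a difference of 0.9 kcal/mol no lower member is named. In a conductor-like polarizable continuum model of acetonitrile the reaction energy of the 3-furyl member is 5.2 kcal/mol and that of the 4-bromophenyl member 6.3 kcal/mol; the difference comes to 1.1 kcal/mol, and the lower value belongs to the 3-furyl member. The difference, the 4-bromophenyl member's reaction energy less the 3-furyl member's, is itself a reaction energy: that of a formal exchange, the 4-bromophenyl member's reaction run forwards and the 3-furyl member's run backwards. On going from the gas phase to the conductor-like model of acetonitrile the reaction energy of the 3-furyl member shifts by +2.7 kcal/mol, the one of the 4-bromophenyl member by +2.9 kcal/mol; that takes the difference from +0.9 kcal/mol to +1.1 kcal/mol: a change of 0.2 kcal/mol. Within the class (365 counted pairs from 285 reactions), one reaction energy shifts by 3.2 kcal/mol and a pair's difference by 0.5 kcal/mol (median sizes); in eight pairs out of ten the difference changes by 0.9 kcal/mol at most; of 269 pairs with a lower member in the gas phase, that member is still the lower in the conductor-like model of acetonitrile in 258, the other one in none, and the call is too close in 11; the pairs counted for the class include this pair. If a further pair from the class is to be judged, the difference in the gas phase is kept as the estimate in the conductor-like model of acetonitrile, with 0.9 kcal/mol either way covering eight cases out of ten; of the 269 ranked pairs the ranking survives in 258; for a single reaction energy the median shift is 3.2 kcal/mol: at least twice a difference's 0.5 kcal/mol; agreement between the two settings is counted; the accuracy of the continuum model is a separate matter. This pair: a change of 0.2 kcal/mol in the difference, within the 0.9 kcal/mol that covers eight pairs in ten; the call is too close in the gas phase; in the conductor-like model of acetonitrile the lower reaction energy belongs to the 3-furyl member.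

How often such an estimate holds was counted on some computed cases of the class; for further cases it may hold less often.

B3LYP-D3(BJ)/def2-SVP puts the gas-phase reaction energies too low: on the same geometries ωB97M-V/def2-TZVP gives +12.8 kcal/mol for the 3-furyl member and +13.6 kcal/mol for the 4-bromophenyl member.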